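`CC[n:9]1[n:2][c:5](-c2cc(F)cc(F)c2)[o:3][c:6]1=O`

The reactant is built on a five-membered ring that carries three substituents. An ethyl group stands on N9, and a phenyl group bearing two fluorine atoms stands on C5. C6 carries a carbonyl oxygen outside the ring. Going round the ring, N9 is bonded to N2, N2 to C5, C5 to O3, O3 to C6, and C6 back to N9. C5-N2 is drawn as a double bond, and O3 bridges C5 and C6.

The step as drawn is `CC[n:9]1[n:2][c:5](-c2cc(F)cc(F)c2)[o:3][c:6]1=O>>CC[N-:9][N+:2]#[C:5]c1cc(F)cc(F)c1.O=[C:6]=[O:3]`. As drawn, from left to right, this step is a loss of carbon dioxide from a 1,3,4-oxadiazol-2(3H)-one to a nitrile imine.

Two ring bonds break, C5-O3 and N9-C6, and the right-hand side of the drawing has no five-membered ring left. O3 and C6 leave with the carbonyl oxygen as carbon dioxide, and in that molecule C6-O3 rises to a double bond. The other fragment keeps the ethyl group on N9 and the fluorinated phenyl group on C5. It bears a formal negative charge on N9 and a formal positive charge on N2, and C5-N2 is drawn there as a triple bond. The drawing leaves two matters open: where the transition state lies, and in what order the two ring bonds change.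

In the account that comes next, the level is B3LYP-D3(BJ)/def2-SVP in the gas phase and the energies are given in electronic energy, unless something else is named; a barrier is counted from the minimum at the reactant end of the path. In the same account, by bond order is meant the Wiberg bond order in the IAO basis.

The two bonds to watch are C5-O3 and N9-C6. At 1% of the stretch of the path in which the bonds change the electronic energy at B3LYP-D3(BJ)/def2-SVP in the gas phase is 14.6 kcal/mol above the minimum at the reactant end of the path, with C5-O3 at 1.49 Å (bond order 0.96), N9-C6 at 1.38 Å (1.11).

Where does the transition state lie on this stretch? The transition state is reached at 55% of the stretch of the path in which the bonds change. For the height of that point, the calculation finds a barrier in electronic energy above the minimum at the reactant end of the path at B3LYP-D3(BJ)/def2-SVP in the gas phase that comes to 55.9 kcal/mol. Beside it stands a barrier in electronic energy above the minimum at the reactant end of the path at ωB97M-V/def2-TZVP//B3LYP-D3(BJ)/def2-SVP in the gas phase that comes to 62.3 kcal/mol.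

How far have the bond changes come at the transition state? Judged by how far the bond changes have come at the transition state, 68% on average (under 40% early, over 60% late), the transition state is late; the per cent of the stretch says where it lies on the way, which is another measure.

Do C5-O3 and N9-C6 change together, or one after the other? Along the path N9-C6 lags behind C5-O3. Along the path the bonds change in one stage.

Which of the two has come further at the transition state? C5-O3 is further along than N9-C6 at the transition state.

Where along the stretch does each of them reach its halfway mark? C5-O3 is half changed at 28% of the stretch of the path in which the bonds change, and N9-C6 is half changed at 57% of that stretch.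

Attention now returns to N9-C6 and C5-O3. At 74% of the stretch of the path in which the bonds change the electronic energy at B3LYP-D3(BJ)/def2-SVP in the gas phase is 53.9 kcal/mol above the minimum at the reactant end of the path, with C5-O3 at 2.69 Å (bond order 0.04), N9-C6 at 1.90 Å (0.36). From the point at 74% of that stretch the energy has 11.2 kcal/mol yet to fall to the minimum at the product end of the path. For the step as a whole, the calculation finds a 42.7 kcal/mol reaction energy in electronic energy between the minima at the two ends of the path at B3LYP-D3(BJ)/def2-SVP in the gas phase.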